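Question: how far can the median barrier of a class of reactions stand in for the barrier of one of its members, taken here for the closure of `Cc1ccc(N)o1` to `C[C@]12C=C[C@@]1(N)O2`?

The answer starts from the drawings. The labelled reaction is `C[c:6]1o[c:7](N)[cH:2][cH:3]1>>C[C@@:6]12O[C@:7]1(N)[CH:2]=[CH:3]2`. The reactant `C[c:6]1o[c:7](N)[cH:2][cH:3]1` is a ring of five atoms: the oxygen, C7, C2, C3 and C6. C7 carries the amino group and C6 carries the methyl group, and both carbons are bonded to the ring oxygen. In the product `C[C@@:6]12O[C@:7]1(N)[CH:2]=[CH:3]2` these two carbons are joined directly, so one bond, C7-C6, forms. The oxygen keeps its bonds to both carbons, so the new bond closes a ring of three atoms made of C6, the oxygen and C7. On the other side the same bond closes a ring of four atoms made of C6, C7, C2 and C3. The product is thus two small rings joined along C7-C6. As drawn, the bond C2-C3 rises to a double bond. Nothing leaves the molecule and nothing is added to it: one molecule rearranges into an isomer.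

By what is such a reaction sorted into a class, and over which reactions are the numbers of that class counted? The class is defined by the bonds that form and change their bond order (C7-C6 forms, and C7-C2 and C2-C3 and C6-C3 change their bond order), by one reactant molecule and by the RGD1 data set, computed anew at B3LYP-D3(BJ)/def2-SVP; nothing else is shared by rule. The numbers of the class are counted over the 39 reactions of this class from the RGD1 data set that we have computed anew, each with a path of our own that joins its two ends.

Before an energy is named, the convention: what follows is electronic energy at ωB97M-V/def2-TZVP on geometries from B3LYP-D3(BJ)/def2-SVP in the gas phase wherever nothing else is named, with each barrier counted from the minimum at the reactant end of the path.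

How close does a median come when it is asked to stand in for a member that took no part in it? Tested in this way, the card shows a mean absolute error of 5.7 kcal/mol for the card's own estimate of the barrier in electronic energy (the median of the other members), each member left out in turn. As a count of close hits, for 23% of the members the left-out estimate lies within two kcal/mol of the calculated barrier.

Now the anchor itself. The calculations yield a median barrier of the class of 86.2 kcal/mol in electronic energy above the minimum at the reactant end of the path. Beside it stands a median reaction energy of the class of 57.2 kcal/mol in electronic energy.

What does this say for the present molecule ahead of its own calculation? Here the class card's estimate of 86.1 kcal/mol for the barrier in electronic energy above the minimum at the reactant end of the path at ωB97M-V/def2-TZVP//B3LYP-D3(BJ)/def2-SVP in the gas phase, made without this reaction, came out 3.4 kcal/mol too low.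

The reaction's own path then supplies the values against which this is held. The calculation finds an 89.5 kcal/mol barrier in electronic energy above the minimum at the reactant end of the path at ωB97M-V/def2-TZVP//B3LYP-D3(BJ)/def2-SVP in the gas phase. The bicyclic product lies at a reaction energy of 65.4 kcal/mol in electronic energy between the minima at the two ends of the path at ωB97M-V/def2-TZVP//B3LYP-D3(BJ)/def2-SVP in the gas phase. On the place of the saddle point along the path, the transition state is early.

The same question can be put to geometry: how long is the forming bond at the saddle point, and how well does the class tell it? The transition states of the class have a median C7-C6 length of 1.86 Å at the transition states of the class, framed by a 10th-percentile C7-C6 length of 1.82 Å and a 90th-percentile C7-C6 length of 1.94 Å. For this reaction, the class card's estimate of 1.86 Å for C7-C6 at the transition state, made without this reaction, came out 0.04 Å too long. The optimised saddle point, where the reacting atoms C6 and C7 form a ring of three atoms with the bridging oxygen, has C7-C6 at 1.82 Å at the transition state.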